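The forecaster thought first of a fragmentation when it saw `NOCC(=O)O`. The labelled reaction is `O=[C:6](O)[CH2:1][O:3][NH2:4]>>[H]/[N:4]=[O+:3]/[CH2-:1].O=[CH:6]O`. As drawn, a hydrogen leaves the nitrogen at one end of the chain and lands on the carboxyl carbon at the other end. In bond terms, C6-H4 forms, C1-C6 breaks and N4-H4 breaks. The products are `[H]/[N:4]=[O+:3]/[CH2-:1]`, drawn with a positive formal charge on O3 and a negative one on C1, and `O=[CH:6]O`. The reacting atoms H4, N4, O3, C1 and C6 close a ring of five at the transition state.

The forecaster reasoned that a ring of this size would be a tight one for passing a hydrogen across. It thought that the carboxyl carbon would be a poor place for that hydrogen to land. The forecaster judged that the charged fragment left behind would be costly to make, with nothing in the structures to pay for it. It reasoned that the transition state should therefore look like the products. The forecaster expected the carbon-carbon bond to be long at that point, and it expected the new bond from carbon to hydrogen to be close to its final length. It thought that the carboxyl group and the lone pairs on O3 would help somewhat, but that this help would only trim the cost. The barrier was expected to be very hard to cross.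

Now to the geometry of the saddle point. The calculation gives lengths of 1.28 Å for C6-H4 and 2.20 Å for C1-C6 and 1.44 Å for N4-H4 at the transition state. For scale on the breaking bonds, the starting molecule has a C1-C6 distance of 1.52 Å at the reactant end of the path and an N4-H4 distance of 1.03 Å. For the bond being made, the calculation gives a C6-H4 distance of 1.11 Å at the product end of the path. The saddle point carries a single imaginary frequency of 948i cm-1. What moves in that vibration is told by two shares: of the stretching of the three forming and breaking bonds in the imaginary mode, N4-H4 makes up 51%, and of the stretching of the three forming and breaking bonds in the imaginary mode, C6-H4 makes up 45%. On the carbon-carbon stretch, of the stretching of the three forming and breaking bonds in the imaginary mode, C1-C6 makes up 4%.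

The next question is how far each bond has gone, which needs a convention: the charges are IAO charges and the bond orders are of Wiberg's kind, in the IAO basis, at B3LYP-D3(BJ)/def2-SVP. By that count, C1-C6 stands at 68% of its change in bond order at the transition state, and C6-H4 stands at 63% of its change in bond order. For the bond from nitrogen to hydrogen, N4-H4 stands at 62% of its change in bond order. Over the set, the three forming and breaking bonds have made 64% of their change in bond order on average. The calculation also gives a synchronicity of 0.97 at the transition state, and the path runs in one stage. The bond between C1 and O3 is drawn single on both sides, and the calculation gives a C1-O3 bond order of 1.28 at the transition state.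

What does the climb cost? For the energies, the level is ωB97M-V/def2-TZVP//B3LYP-D3(BJ)/def2-SVP in the gas phase and the energies are given in electronic energy, unless something else is named; a barrier is counted from the minimum at the reactant end of the path. The calculation gives a 78.3 kcal/mol barrier in electronic energy above the minimum at the reactant end of the path at ωB97M-V/def2-TZVP//B3LYP-D3(BJ)/def2-SVP in the gas phase. The two fragments lie at a reaction energy of 65.7 kcal/mol in electronic energy between the minima at the two ends of the path at ωB97M-V/def2-TZVP//B3LYP-D3(BJ)/def2-SVP in the gas phase.

That leaves the guesses, one at a time. On the new bond to hydrogen, the blind forecast of 1.28 Å for C6-H4 at the transition state came out exactly right, which counts as a hit. On the carbon-carbon bond, the forecast of 2.20 Å for C1-C6 came out exactly right, which counts as a hit. On the position of the saddle point along the path, the blind forecast that the transition state would be late holds: the saddle point is late. On the height of the climb, the blind forecast of 66.0 kcal/mol for the barrier in electronic energy above the minimum at the reactant end of the path at ωB97M-V/def2-TZVP//B3LYP-D3(BJ)/def2-SVP in the gas phase came out 12.3 kcal/mol too low.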